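The forecaster could see the structures, the bonds that change, the level and the medium, and it could see no number from the calculation. No energy, no length and no charge of this step reached it before it had committed itself.

What is drawn? The reaction as drawn is `N#[C:2][C:7](=[O:4])[C:1](N)=O>>[O+:4]#[C-:7].N#[C:2][C:1](N)=O`. In the reactant `N#[C:2][C:7](=[O:4])[C:1](N)=O`, C7 carries O4 and stands between C2, the carbon of the cyano group, and C1, the carbon of the amide group. C1 also bears the nitrogen and the oxygen of that amide group, and C2 keeps its triple bond to nitrogen on both sides of the arrow. The products are `[C-:7]#[O+:4]`, which holds C7 and O4, and `N#[C:2][C:1](N)=O`, in which C1 and C2 are joined directly. Two bonds break, C1-C7 and C7-C2, and one forms, C1-C2.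

How might such a step run? The forecaster pictured C2 passing from C7 to C1 with C7 squeezed out of the chain.

How high should the barrier be? The forecaster reasoned that two strong single bonds to a carbonyl carbon would have to break in one step. It thought the cyano carbon would be a willing migrant because it could bridge two centres, and it still expected the bond breaking to rule the height of the barrier.

What should the saddle point look like? The forecaster expected C7-C2 to be stretched beyond a normal single bond and yet unsevered. It expected the forming C1-C2 bond to be the longer of these two, with C2 still nearer to C7 than to C1. The forecaster reasoned that two bonds breaking and one forming would give a transition state of balanced character. It concluded that the transition state would be central.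

How high is the step in the calculation? Unless something else is named, an energy here is an electronic energy at ωB97M-V/def2-TZVP on geometries from B3LYP-D3(BJ)/def2-SVP in the gas phase, and a barrier is counted from the minimum at the reactant end of the path. The barrier in electronic energy above the minimum at the reactant end of the path in the gas phase, always with the saddle point and the minima on both sides as optimised at B3LYP-D3(BJ)/def2-SVP, comes to 67.9 kcal/mol at B3LYP-D3(BJ)/def2-SVP, 65.6 kcal/mol at M06-2X/def2-TZVP and 65.0 kcal/mol at ωB97M-V/def2-TZVP. On the height of the step, the blind forecast of 58.0 kcal/mol for the barrier in electronic energy above the minimum at the reactant end of the path at ωB97M-V/def2-TZVP//B3LYP-D3(BJ)/def2-SVP in the gas phase lies 7.0 kcal/mol under the calculated value. The balance of the whole step is a reaction energy in electronic energy between the minima at the two ends of the path at ωB97M-V/def2-TZVP//B3LYP-D3(BJ)/def2-SVP in the gas phase that comes to -5.5 kcal/mol.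

How far has C2 moved away from C7? The bond that C2 gives up runs from a C7-C2 distance of 1.48 Å at the reactant end of the path to a C7-C2 distance of 2.29 Å at the transition state. For this distance, the forecast of 1.80 Å for C7-C2 is 0.49 Å shorter than the calculated value.

And how close has C2 come to C1? The optimised structures give a C1-C2 distance of 1.48 Å at the product end of the path and a C1-C2 distance of 2.02 Å at the transition state. The forecast of 2.05 Å for C1-C2 is 0.03 Å longer than the calculated value and counts as a hit. The guess that C1-C2 would be longer than C7-C2 does not hold, however: at the transition state C2 is already nearer to C1 than to C7.

What of the third bond in the chain? This one goes from a C1-C7 distance of 1.56 Å at the reactant end of the path to a C1-C7 distance of 1.63 Å at the transition state. Seen beside the bond that C2 gives up, C7-C2 at the transition state, 2.29 Å, is longer than C1-C7, 1.63 Å. Three of the four labelled atoms form a ring at the transition state, and C7-O4 lies outside it.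

How does the charge sit on the three carbons? By bond order is meant the Wiberg bond order in the IAO basis, by charge the IAO charge, at B3LYP-D3(BJ)/def2-SVP. The cyano carbon starts with a charge of 0.07 e on C2 at the reactant end of the path, and the saddle point has a charge of -0.18 e on C2 at the transition state. The central carbon starts with a charge of 0.30 e on C7 at the reactant end of the path, and the saddle point has a charge of 0.42 e on C7 at the transition state. The amide carbon starts with a charge of 0.39 e on C1 at the reactant end of the path, and the saddle point has a charge of 0.46 e on C1 at the transition state.

How much of each bond has changed? The saddle point shows C1-C2 with a bond order of 0.37, C1-C7 with a bond order of 0.74 and C7-C2 with a bond order of 0.21. Beside them stands C7-O4 with a bond order of 2.36. C7-C2 has made 79% of its change in bond order. Of the other two, C1-C2 has made 38% of its change in bond order, and C1-C7 has made 15% of its change in bond order.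

What sort of transition state is this, then? The path runs in one stage. Along the path C1-C2 lags behind C7-C2, and along the path C1-C7 lags behind C7-C2. The three forming and breaking bonds have made 44% of their change in bond order on average at the transition state, with a synchronicity of 0.60 at the transition state. On where the transition state stands, the blind forecast that the transition state would be central holds: the transition state is central.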